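`Fc1ccccc1[C:2]#[N+:3][S-:8].CO[C:1]#[CH:7]>>CO[c:1]1[s:8][n:3][c:2](-c2ccccc2F)[cH:7]1`

`Fc1ccccc1[C:2]#[N+:3][S-:8].CC[C:1]#[CH:7]>>CC[c:1]1[s:8][n:3][c:2](-c2ccccc2F)[cH:7]1`

Taken from left to right as drawn, each of the two reactions is a 1,3-dipolar cycloaddition of a nitrile sulfide to an alkyne.

The methoxy member and the ethyl member share one left-hand partner, the nitrile sulfide. In it, C2 carries a fluorinated benzene ring and is triply bonded to N3, and N3 is bonded to S8, with a formal positive charge on N3 and a formal negative charge on S8. Beside it stands an alkyne, in which C1 is triply bonded to C7 and C7 bears a hydrogen. The right-hand side of each reaction is one uncharged molecule with a five-membered ring. That ring runs through C1, S8, N3, C2 and C7. Two bonds form, C2-C7 and S8-C1, and they are the bonds that the right-hand side has and the left-hand side has not. The left-hand side draws C2-N3 and C7-C1 as triple bonds; each is a ring bond on the right-hand side, and neither is triple there. The one group that is changed stands on C1: a methoxy group, joined through its oxygen, in the methoxy member, and an ethyl group, joined through carbon, in the ethyl member. On both sides of each reaction, that group sits directly on C1, an atom whose bonds change.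

Either member's reaction energy is a difference between the separate, relaxed molecules of the two sides: right-hand side less left-hand side; the level B3LYP-D3(BJ)/def2-SVP and the gas phase are common to the four reaction energies; lower means further towards the negative; at 1.0 kcal/mol or less apart, two reaction energies are too close to call; the structures of reactants and products were optimised once, at B3LYP-D3(BJ)/def2-SVP, and their harmonic frequencies come from that level too; in the free energies the temperature is 298.15 K and each molecule is an ideal gas at 1 atm; two molecules end as one in both reactions: translation and rotation are given up for vibration, a loss of entropy that the free energy counts and the electronic energy does not. In electronic energy, -87.2 kcal/mol is computed as the reaction energy of the methoxy member, -81.2 kcal/mol as that of the ethyl member; the difference comes to 6.0 kcal/mol, and the lower value belongs to the methoxy member. The methoxy member's reaction energy in free energy amounts to -69.7 kcal/mol, the ethyl member's to -64.5 kcal/mol; the difference comes to 5.2 kcal/mol, and the lower value belongs to the methoxy member. Run the ethyl member's reaction forwards and the methoxy member's backwards, on paper: the energy of that exchange is the ethyl member's reaction energy less the methoxy member's. As the kind of energy changes, the methoxy member's reaction energy shifts by +17.5 kcal/mol, the ethyl member's by +16.7 kcal/mol: the difference goes from +6.0 kcal/mol to +5.2 kcal/mol, a change of 0.8 kcal/mol. For this class the count runs over 434 pairs, which draw on 325 reactions: signs aside, the median is 17.2 kcal/mol for a reaction energy's shift and 0.4 kcal/mol for a difference's change, and 0.9 kcal/mol bounds the change in eight pairs out of ten; a lower member can be named in electronic energy in 229 pairs: in free energy the same member is lower in 205, the other in none, and the call is too close in 24; the pairs counted for the class include this pair. On a further pair from this class, take the difference as it stands in electronic energy and use that value in free energy: eight pairs out of ten stay within 0.9 kcal/mol; the ranking is kept in 205 of 229 ranked pairs; one reaction energy alone shifts by 17.2 kcal/mol in the median, at least double the 0.4 kcal/mol of a difference; the 0.9 kcal/mol reflects how the differences scatter, not how accurate the harmonic treatment is. The rule, applied to this pair, misses by 0.8 kcal/mol, within the 0.9 kcal/mol allowed; and the methoxy member keeps the lower reaction energy from electronic energy to free energy.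

How often such an estimate holds was counted on some computed cases of the class; for further cases it may hold less often.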